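`O=[C:8]=[CH:6]Br.N#Cc1cccc([CH:7]=[O:4])c1>>N#Cc1cccc([C@@H:7]2[C@@H:6](Br)[C:8](=O)[O:4]2)c1`

`O=[C:8]=[CH:6]Br.FC(F)[CH:7]=[O:4]>>O=[C:8]1[C@H:6](Br)[C@@H:7](C(F)F)[O:4]1`

Taken from left to right as drawn, each of the two reactions is a [2+2] cycloaddition of a ketene with a carbonyl compound to a beta-lactone.

Both reactions start from the same ketene, which carries bromine and a hydrogen on C6 and its oxygen on C8. In the 3-cyanophenyl member, this ketene stands on the left-hand side with an aldehyde bearing a 3-cyanophenyl group; in the difluoromethyl member, it stands with an aldehyde bearing a difluoromethyl group. In both aldehydes, C7 is the carbonyl carbon and O4 the carbonyl oxygen. The right-hand side of each reaction is a single molecule, a beta-lactone with a four-membered ring. That ring runs from C6 to C7, on to O4, on to C8 and back to C6. The right-hand side has two bonds that the left-hand side has not: C6-C7 and C8-O4. C6-C8 drops to a single bond, and C7-O4 drops to a single bond.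

The one group that is changed sits on C7, on the left-hand and the right-hand side alike, so it stands directly on an atom whose bonds change. In the 3-cyanophenyl member, a ring carbon of the aryl group is attached to C7, and the cyano group lies further off, at the meta position of that ring. In the difluoromethyl member, the carbon attached to C7 carries the two fluorines.

Which member has the lower, that is the more negative, reaction energy is said only for differences above 1.0 kcal/mol; what is compared throughout is the electronic reaction energy in the gas phase; the same structures, those optimised at B3LYP-D3(BJ)/def2-SVP, are used at both levels; right-hand side less left-hand side, taken between the separate, relaxed molecules of the two sides: that is either member's reaction energy.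

Taken at B3LYP-D3(BJ)/def2-SVP, the reaction energy is -31.7 kcal/mol in the 3-cyanophenyl member's case and -40.4 kcal/mol in the difluoromethyl member's: the difluoromethyl member is lower in reaction energy by 8.7 kcal/mol.

The reaction energies at ωB97M-V/def2-TZVP are -33.3 kcal/mol (the 3-cyanophenyl member) and -40.2 kcal/mol (the difluoromethyl member): the difluoromethyl member is lower in reaction energy by 6.9 kcal/mol.

The difference, the difluoromethyl member's reaction energy less the 3-cyanophenyl member's, is what a formal exchange would cost or give: the difluoromethyl member's reaction forwards together with the 3-cyanophenyl member's backwards.

From B3LYP-D3(BJ)/def2-SVP to ωB97M-V/def2-TZVP, -1.6 kcal/mol is the shift of the 3-cyanophenyl member's reaction energy and +0.2 kcal/mol that of the difluoromethyl member's; the difference was -8.7 kcal/mol and becomes -6.9 kcal/mol: a change of 1.8 kcal/mol.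

From 357 reactions of this class 461 pairs were formed and counted: by size, reaction energies shift by 0.8 kcal/mol in the median and differences change by 0.4 kcal/mol; eight in ten differences change by no more than 0.9 kcal/mol; a lower member can be named at B3LYP-D3(BJ)/def2-SVP in 393 pairs: at ωB97M-V/def2-TZVP the same member is lower in 382, the other in none, and the call is too close in 11; this pair is one of the pairs counted for the class.

On a further pair from this class, the difference at ωB97M-V/def2-TZVP can be put equal to the one at B3LYP-D3(BJ)/def2-SVP, a rule that is off by 0.9 kcal/mol or less eight times out of ten; of the 393 ranked pairs the ranking survives in 382; for a single reaction energy the median shift is 0.8 kcal/mol: at least twice a difference's 0.4 kcal/mol; what is measured is the change of level, not the error of either level.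

This pair: a change of 1.8 kcal/mol in the difference, outside the 0.9 kcal/mol that covers eight pairs in ten; at B3LYP-D3(BJ)/def2-SVP as at ωB97M-V/def2-TZVP, the lower reaction energy belongs to the difluoromethyl member.

How often such an estimate holds was counted on some computed cases of the class; for further cases it may hold less often.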